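Start with what is drawn: `CCC[C:8]#[N+:6][S-:7].FC(F)[C:9]#[CH:4]>>CCC[c:8]1[n:6][s:7][cH:4][c:9]1C(F)F`. A propyl chain stands on C8. S7 carries the formal negative charge and N6 the formal positive charge. On the other partner, C9 bears the difluoromethyl group and C4 bears only hydrogen. The new bonds are C8-C9 and S7-C4. The product holds a five-membered ring. The step drawn here, read from left to right, is a 1,3-dipolar cycloaddition of a nitrile sulfide to an alkyne.

That much can be read off the drawing, but what does the step cost, and what does it release? The forecaster reasoned that the difluoromethyl group would pull electron density from the alkyne and lower its acceptor orbital. The filled orbital of the dipole should then interact more strongly with the alkyne than with an unactivated one. The propyl chain should help slightly by raising the donor level. The forecaster mistakenly argued that a linear dipole would need little bending, when such a dipole must bend substantially to close the ring. For the overall energy, the forecaster reasoned that the new aromatic ring would repay the two lost pi bonds. It argued that the dipole would start high in energy, but mistakenly put this down to sulfur carrying its negative charge poorly, when polarizable sulfur generally carries such a charge well. Both effects should push the reaction energy downhill.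

Before any number can be trusted, what exactly is being counted? Unless something else is named, an energy here is an electronic energy at ωB97M-V/def2-TZVP on geometries from B3LYP-D3(BJ)/def2-SVP in the gas phase, and a barrier is counted from the separated molecules. On that footing the step has a barrier of 6.2 kcal/mol in electronic energy above the separated molecules at ωB97M-V/def2-TZVP//B3LYP-D3(BJ)/def2-SVP in the gas phase. The blind forecast of 11.0 kcal/mol for the barrier in electronic energy above the separated molecules at ωB97M-V/def2-TZVP//B3LYP-D3(BJ)/def2-SVP in the gas phase lies 4.8 kcal/mol over the calculated value.

Is bare electronic energy the right quantity to ask for? The first correction brings a barrier of 6.9 kcal/mol in electronic energy with zero-point energy above the separated molecules at ωB97M-V/def2-TZVP//B3LYP-D3(BJ)/def2-SVP in the gas phase. The enthalpy of activation is the heat content of the transition state minus that of the reactants, with zero-point and thermal energy included. Here the step shows a barrier of 6.6 kcal/mol in enthalpy above the separated molecules at ωB97M-V/def2-TZVP//B3LYP-D3(BJ)/def2-SVP in the gas phase. Free energy opens with a barrier of 19.5 kcal/mol in free energy (harmonic, 1 atm) above the separated molecules at ωB97M-V/def2-TZVP//B3LYP-D3(BJ)/def2-SVP in the gas phase. What do the low modes do? Their treatment brings a barrier of 20.1 kcal/mol in free energy (low modes after Grimme, 1 atm) above the separated molecules at ωB97M-V/def2-TZVP//B3LYP-D3(BJ)/def2-SVP in the gas phase. And the standard state? A change of it brings a barrier of 17.6 kcal/mol in free energy (harmonic, 1 M) above the separated molecules at ωB97M-V/def2-TZVP//B3LYP-D3(BJ)/def2-SVP in the gas phase. The low-mode treatment on that footing leaves a barrier of 18.2 kcal/mol in free energy (low modes after Grimme, 1 M) above the separated molecules at ωB97M-V/def2-TZVP//B3LYP-D3(BJ)/def2-SVP in the gas phase.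

Does the count have to start where it has so far? From a second start the calculation finds a barrier of 13.1 kcal/mol in electronic energy above the complex of the two partners at ωB97M-V/def2-TZVP//B3LYP-D3(BJ)/def2-SVP in the gas phase. The same start also carries a barrier of 14.5 kcal/mol in free energy (low modes after Grimme, 1 atm) above the complex of the two partners at ωB97M-V/def2-TZVP//B3LYP-D3(BJ)/def2-SVP in the gas phase. How far apart do the two zeros lie? Counted from the complex of the two partners the barrier in electronic energy at B3LYP-D3(BJ)/def2-SVP in the gas phase is 9.4 kcal/mol higher than counted from the separated molecules. One caution: in a basis of this size each partner borrows the other's basis functions once the two are close, which lowers the complex and the transition state by a few kcal/mol against the separated molecules (basis-set superposition).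

Where does the step lead? The step has a reaction energy in electronic energy between the minima at the two ends of the path at ωB97M-V/def2-TZVP//B3LYP-D3(BJ)/def2-SVP in the gas phase that comes to -82.8 kcal/mol. Its path also carries a reaction energy in electronic energy between the minima at the two ends of the path at B3LYP-D3(BJ)/def2-SVP in the gas phase that comes to -76.3 kcal/mol. The two sides show a reaction energy in electronic energy between the separate, relaxed molecules of the two sides at ωB97M-V/def2-TZVP//B3LYP-D3(BJ)/def2-SVP in the gas phase that comes to -89.7 kcal/mol. The blind forecast of -74.0 kcal/mol for the reaction energy in electronic energy between the separate, relaxed molecules of the two sides at ωB97M-V/def2-TZVP//B3LYP-D3(BJ)/def2-SVP in the gas phase lies 15.7 kcal/mol over the calculated value.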